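How high is the barrier for this amide? Begin with the drawing: `C=CCn1c(=O)[c:5](C(=O)O)[c:1]([NH:2][C:3](=[O:6])[CH2:8][Cl:4])c2cccnc21`. The moving part is C3-N2, which joins the carbonyl carbon C3, bearing O6 and the chloromethyl group, to N2, which bears H2 and the ring carbon C1. The step is a turn about the carbon-nitrogen bond of an N-aryl amide. C1 belongs to a fused ring system and stands between C5, which carries the acid group, and a fusion carbon of the pyridine ring; the ring nitrogen at the far end of the system carries an allyl group. At the outset H2 stands on the side of O6, and at the finish C1 does. The source of energies and coordinates is the neural network potential OrbMol v2.

The forecaster, who had the kind of step, the drawing and a short note on the start, and no number, took C3-N2 for an amide bond with partial double-bond character. It read the start as the less favoured cis-type amide, with the aryl carbon beside the chloromethyl group, and the end as the usual arrangement for a secondary amide, so it judged that the motion ran downhill. It reasoned that C1, flanked by the acid-bearing C5 and the fused pyridine ring, held the aryl plane nearly perpendicular to the amide plane. The nitrogen lone pair was then barely shared with the ring, which left it fully available to the carbonyl and kept the barrier high. The same twist softened the meeting of ring and chloromethyl group at the start, so the preference for the end looked moderate, helped a little by H2 sitting near Cl4 and the acid carbonyl, and by O6 feeling the acid region. The electron-withdrawing chloromethyl group was thought to strengthen the amide resonance a little, and the barrier was reckoned from the more stable form and then cut back for this higher start. At the transition state the lone pair was out of conjugation, so the forecaster pictured C3-N2 stretching toward a single bond to an acyl carbon.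

Now the energies. The measure is gas-phase electronic energy, from the first minimum. The calculation shows an 11.7 kcal/mol barrier. The path started from one starting conformer. The guess of 15.5 kcal/mol for the barrier was 3.8 kcal/mol too high. The step ends 2.1 kcal/mol below its start. The guess for end minus start, -3.5 kcal/mol, was 1.4 kcal/mol too low. The same saddle point carries a barrier of 13.8 kcal/mol for the way back.

Turn next to the geometry. C3-N2 moves from 1.38 Å at the outset to 1.45 Å at the top and to 1.36 Å at the finish. The guess for the axis at the saddle point, 1.44 Å, was 0.01 Å too short. The total of the bond angles around N2 is 359° at the outset, about 350° at the top and 360° at the finish. Only one of the two ways over the top was followed. At the top both groups on N2 lean toward O6, one on each face of the carbonyl plane. The dihedral angle O6-C3-N2-H2 reads 61° at the top, against about 10° at the outset and about 175° at the finish. At the top the torsion angle O6-C3-N2-C1 comes to -81°; it is about 175° at the outset and about -10° at the finish.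

Neighbouring bonds take part as well. A turn about C1-N2 comes with the motion. The twist about C1-N2 (zero when flat) reads about 5° at the top, against about 80° at the outset and about 45° at the finish. A turn about C3-C8 comes with the motion. At the outset the dihedral angle N2-C3-C8-Cl4 is about 65°, at the top 73°, at the finish about 10°. OrbMol v2 mimics ωB97M-V in def2-TZVPD.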